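Two bonds have to be made in `CC(=O)[CH:3]=[N+:6]=[N-:8].CN(C)C(=O)[C:4]#[CH:9]>>CC(=O)[C@H:3]1[N:6]=[N:8][CH:9]=[C:4]1C(=O)N(C)C`: C3-C4 and N8-C9. As drawn, from left to right, this step is a 1,3-dipolar cycloaddition of a diazo compound to an alkyne. The diazo compound brings a chain of three atoms, C3, N6 and N8, and the alkyne brings two, C4 and C9. C3 is the carbon of the chain, and it carries a hydrogen and an acetyl group. N8 is the terminal nitrogen and bears the formal negative charge as drawn, while N6, in the middle, bears the formal positive charge. C4 is the alkyne carbon that carries the dimethylamide group, and C9 is the alkyne carbon that carries a hydrogen. The drawn product is a ring of five atoms, in the order C3, N6, N8, C9, C4, with the acetyl group on C3 and the dimethylamide group on C4. C3-N6 drops to a single bond. C4-C9, a triple bond in the alkyne, is a double bond in the ring. N6-N8 is drawn double on both sides of the arrow.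

Energies are given in electronic energy at B3LYP-D3(BJ)/def2-SVP in the gas phase and a barrier is counted from the complex of the two partners, unless something else is named. By bond order is meant the Wiberg bond order in the IAO basis, by charge the IAO charge. The distances to read are those of C3-C4 and N8-C9. The point at 25% of the stretch of the path in which the bonds change has an electronic energy at B3LYP-D3(BJ)/def2-SVP in the gas phase of 20.6 kcal/mol above the complex of the two partners, with 2.41 Å for C3-C4 (bond order 0.17), 2.26 Å for N8-C9 (0.21). Where does the transition state lie? The transition state lies at 37% of the stretch of the path in which the bonds change. How high is it? The calculation gives a 22.6 kcal/mol barrier at B3LYP-D3(BJ)/def2-SVP in the gas phase, in electronic energy, above the complex of the two partners. Beside it stands a 24.6 kcal/mol barrier at ωB97M-V/def2-TZVP//B3LYP-D3(BJ)/def2-SVP in the gas phase, in electronic energy, above the complex of the two partners. How far have the bond changes come at the transition state? Judged by how far the bond changes have come at the transition state, 30% on average (under 40% early, over 60% late), the transition state is early; the per cent of the stretch says where it lies on the way, which is another measure. Which of the two new bonds has come further there? N8-C9 and C3-C4 are about equally far along at the transition state. Do C3-C4 and N8-C9 change together or one after the other? Along the path N8-C9 and C3-C4 change together. And where along the stretch is each of them half changed? C3-C4 is half changed at 52% of the stretch of the path in which the bonds change, and N8-C9 is half changed at 52% of that stretch. The path has a single stage.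

Further along the stretch, the distances to read are again those of C3-C4 and N8-C9. The point at 74% of the stretch of the path in which the bonds change has an electronic energy at B3LYP-D3(BJ)/def2-SVP in the gas phase of 1.7 kcal/mol below the complex of the two partners, with 1.82 Å for C3-C4 (bond order 0.78), 1.75 Å for N8-C9 (0.83). The point at 74% of that stretch is not the path's end: its energy stands 34.4 kcal/mol above the minimum at the product end of the path. For the whole step the calculation finds a -36.1 kcal/mol reaction energy at B3LYP-D3(BJ)/def2-SVP in the gas phase, in electronic energy, between the minima at the two ends of the path.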